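In the reaction `CC[CH:1]=[N+:4]=[N-:9].FC(F)(F)[C:3]#[CH:6]>>CC[C@H:1]1[N:4]=[N:9][CH:6]=[C:3]1C(F)(F)F`, which bonds change between which labelled atoms, and what does the calculation give for the barrier?

The ring of atoms in which the bonds change has five members at the saddle point: C1, N4, N9, C6 and C3. The step drawn here, read from left to right, is a 1,3-dipolar cycloaddition of a diazo compound to an alkyne.

The diazo compound is `CC[CH:1]=[N+:4]=[N-:9]`. Its diazo carbon, C1, bears an ethyl group and one hydrogen and is joined to N4 by a double bond. N4 carries a formal positive charge and is joined by a second double bond to N9, the end atom of the molecule, which carries a formal negative charge. The alkyne is `FC(F)(F)[C:3]#[CH:6]`. Its two carbons, C3 and C6, are joined by a triple bond. C3 bears a trifluoromethyl group, and C6 bears one hydrogen.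

Two bonds form between the molecules. C1-C3 forms between the diazo carbon and the alkyne carbon that bears the trifluoromethyl group. N9-C6 forms between the end nitrogen and the alkyne carbon that bears the hydrogen. The C1-N4 double bond drops to a single bond, and the C3-C6 triple bond drops to a double bond. The two nitrogen atoms are drawn with a double bond between them on both sides of the arrow.

The product, `CC[C@H:1]1[N:4]=[N:9][CH:6]=[C:3]1C(F)(F)F`, has a new ring closed by C1-C3 and N9-C6, and it carries no formal charges. C1 is now a stereocentre that bears its hydrogen, the ethyl group, N4 and C3. C3 bears the trifluoromethyl group, and C6 bears its hydrogen.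

In this class two molecules meet at the saddle point; level, geometries and harmonic frequencies: B3LYP-D3(BJ)/def2-SVP, gas phase; both barriers count from the separated molecules. Added here is the change in zero-point energy, the energy that a molecule's vibrations keep even at absolute zero. The barrier goes from 2.6 kcal/mol in electronic energy to 3.8 kcal/mol with zero-point energy: by +1.2 kcal/mol. Four in five of 227 counted reactions of the class show a correction from +0.5 kcal/mol to +1.2 kcal/mol, median +0.8 kcal/mol. What to try on a further reaction of the class: add 0.8 kcal/mol, allow a margin of 0.4 kcal/mol; at least four cases in five stayed inside that. Here: 2.6 kcal/mol plus 0.8 kcal/mol makes 3.4 kcal/mol, against 3.8 kcal/mol computed: 0.4 kcal/mol apart, inside the margin.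

How often such an estimate holds was counted on some computed cases of the class; for further cases it may hold less often.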